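Every bond and every atom stays the same on both sides of this step, and only the shape of one ring changes. A student asks me one thing: how much does it cost this ring to leave its chair? Start from the drawing.

`[O-][N+](c1cc(C(F)(F)F)cc2c(nc(sc21)N1CCN(CC1)[NH:7][CH:6]1[CH2:5][CH2:2][CH2:4][CH2:1][CH2:3]1)=O)=O`

At one end sits a fused bicyclic system with a sulfur in its second ring, carrying a nitro group and a trifluoromethyl group. A piperazine joins that system through one of its nitrogens. The other piperazine nitrogen is bonded to N7, which holds a hydrogen and is bonded in turn to C6. The moving part is the ring of carbons C6-C5-C2-C4-C1-C3, and C3 closes that ring back onto C6. The motion is a cyclohexane ring leaving its chair. The ring begins as a chair and ends as a twist-boat. The origin of both energies and geometries is the neural network potential OrbMol v2. The chair is the one in which N7 on C6 is axial. Whether this chair is the lower of the two was not computed.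

A forecaster looked only at the drawing and took the ring for a plain saturated carbocycle with a single substituent, letting the parent ring set the scale. Leaving the chair, the forecaster reasoned, meant forcing several ring torsions towards eclipsing at a crest, with the twist-boat lying part of the way up that climb. N7 was judged small at its point of attachment despite its bulky tail, yet in the starting chair it met gauche contacts with the ring and the axial hydrogens on C1 and C2, which lifted the start a little. The forecaster thought that moving to the twist-boat would give N7 a roomier place and release part of that strain, and that both the barrier and the end point should therefore fall a little below those of the bare ring. The piperazine and the electron-poor fused system were treated as passive, too far away to touch the ring, and the hydrogen and lone pair on N7 were taken to reorient freely at little cost. On those reasons the forecaster committed to a figure for each quantity.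

Now set that forecast beside the calculation, one verdict at a time. The potential imitates ωB97M-V in def2-TZVPD. At the saddle point the ring's puckering amplitude comes to 0.58 Å; it is 0.56 Å in the chair and 0.79 Å in the twist-boat. Barriers count from the first minimum, in gas-phase electronic energy. The answer to the student's question is a barrier of 10.8 kcal/mol. The barrier rests on a single initial conformer. The guess for the barrier, 10.0 kcal/mol, ended up 0.8 kcal/mol too low. The step ends 4.9 kcal/mol above its start, and the twist-boat faces 5.9 kcal/mol for the reverse step. The guess for end minus start, 5.2 kcal/mol, proved 0.3 kcal/mol too high. Other ways out of this chair, and the other chair, were not computed.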